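Start with the drawings. The furan `Br[c:3]1[cH:1][cH:7][cH:9]o1` carries bromine on C3, right beside the ring oxygen, and C9 is the other carbon attached to that oxygen. Its partner is either `O=C/[CH:8]=[CH:6]/C(F)(F)F` or `O=C/[CH:8]=[CH:6]/Cl`: in both, C8 carries the aldehyde group, and C6 carries a trifluoromethyl group in the first and a chlorine in the second. Two bonds form, C3-C6 and C9-C8. C1-C7 rises to a double bond, while C3-C1, C7-C9 and C6-C8 drop to single bonds. In both members the reacting atoms form a ring of six atoms at the transition state, which is exo, with the aldehyde carbonyl group s-cis to the reacting C6-C8 double bond. The one change is the group on C6, so it sits directly on an atom that gains a bond.

The forecaster reasoned that the interplay of the furan's occupied frontier orbital with the partner's empty one should set the rate. It expected the trifluoromethyl group to lower that empty orbital with no density pushed back into the double bond. It reasoned that chlorine would withdraw inductively while its lone pairs would donate into the double bond and partly cancel the activation. Repulsion of the trifluoromethyl group against the furan carbons and the bromine on C3 was expected to cost something, but the forecaster judged that penalty smaller than the electronic gain. The forecaster concluded that the trifluoromethyl member should have the lower barrier, and it guessed a definite size for the gap.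

What follows is electronic energy at ωB97M-V/def2-TZVP on geometries from B3LYP-D3(BJ)/def2-SVP in the gas phase wherever nothing else is named, with each barrier counted from the separated molecules. On the order of the two barriers, the blind forecast that the trifluoromethyl member would have the lower barrier holds: the barrier in electronic energy above the separated molecules at ωB97M-V/def2-TZVP//B3LYP-D3(BJ)/def2-SVP in the gas phase for the trifluoromethyl member, 15.9 kcal/mol, is lower than that for the chloro member, 20.2 kcal/mol. The blind forecast of 2.0 kcal/mol for the gap by which the trifluoromethyl member would lie below the other, both barriers taken in electronic energy above the separated molecules at ωB97M-V/def2-TZVP//B3LYP-D3(BJ)/def2-SVP in the gas phase, came out 2.3 kcal/mol too small. The barrier in electronic energy above the separated molecules at ωB97M-V/def2-TZVP//B3LYP-D3(BJ)/def2-SVP in the gas phase of the chloro member lies 4.3 kcal/mol above that of the trifluoromethyl member.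

Now the saddle points, one bond at a time. The bond orders are of Wiberg's kind, in the IAO basis and the charges are IAO charges, at B3LYP-D3(BJ)/def2-SVP. The bond to ask about now is C3-C6, the one that forms at the changed carbon. C3-C6 at the transition state of the trifluoromethyl member, 2.02 Å, is longer than that bond at the transition state of the chloro member, 1.98 Å. The other new bond is C9-C8, which forms at the carbon bearing the aldehyde group. C9-C8 at the transition state of the chloro member, 2.32 Å, is longer than that bond at the transition state of the trifluoromethyl member, 2.27 Å. Within each member, at the transition state of the trifluoromethyl member, C3-C6 is further along than C9-C8, and C3-C6 is further along than C9-C8 at the transition state of the chloro member. Placing each saddle point along its path, the transition state is central in both members.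

Charges next, on the carbon that holds the group. On C6 itself, the charge on C6 at the transition state of the trifluoromethyl member, -0.18 e, is more negative than that at the transition state of the chloro member, -0.12 e. At the other reacting carbons, the two members are about the same in the charge on C3, the charge on C9 and the charge on C8, all at the transition state.

As for where the step ends, the reaction energy in electronic energy between the separate, relaxed molecules of the two sides at ωB97M-V/def2-TZVP//B3LYP-D3(BJ)/def2-SVP in the gas phase for the chloro member, -14.7 kcal/mol, is higher than that for the trifluoromethyl member, -16.9 kcal/mol. For comparison, the barrier in electronic energy above the separated molecules at B3LYP-D3(BJ)/def2-SVP in the gas phase for the chloro member, 16.4 kcal/mol, is higher than that for the trifluoromethyl member, 11.7 kcal/mol.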